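Student: How high is the barrier when this sulfenic acid adds to this alkyne, and what margin do I keep on a further step of the same class?

Tutor: Let us begin with the drawing, `C[Si](C)(C)OC[C:9]#[CH:8].C[S:7][OH:5]>>C[Si](C)(C)OC/[CH:9]=[CH:8]/[S@@:7](C)=[O:5]`. The alkyne has two reacting carbons. C8, at the end of the chain, carries one hydrogen of its own. C9 carries a methylene carbon, whose oxygen is bonded to a trimethylsilyl group. In the sulfenic acid, S7 bears a methyl group and O5, and O5 bears H5.

As drawn, from left to right, this step is a syn addition of a sulfenic acid to an alkyne over five centres, giving the vinyl sulfoxide.

Now take the bonds one at a time. The O5-H5 bond breaks and the C9-H5 bond forms, which puts H5 on C9. At the other end of the alkyne the C8-S7 bond forms, joining the two molecules. C9-C8, a triple bond in the alkyne, is a double bond in the product. In the product, S7 bears C8, its methyl group and O5, and the link from sulfur to oxygen is drawn as a double bond. The sulfur is drawn as a stereocentre, and S7 and the methylene carbon stand trans across the new double bond.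

B3LYP-D3(BJ)/def2-SVP for energies, geometries and harmonic frequencies alike, ideal gases at 298.15 K and 1 atm each; in this class two molecules meet at the saddle point, and barriers count from the separated molecules. Zero-point energy, thermal enthalpy and entropy all change on the way up; the first two changes, and minus the temperature times the third, make the electronic barrier a free energy of activation. This step shows 6.3 kcal/mol as electronic barrier and 18.2 kcal/mol in free energy, hence a correction of +11.9 kcal/mol. The entropy term alone comes to +13.7 kcal/mol: at the saddle point two molecules move as one unit, and free motion has turned into vibration. With 338 of the class's steps counted the median correction is +10.7 kcal/mol; four in five range from +9.4 kcal/mol to +12.2 kcal/mol; the step told here lies inside that range. To estimate a further step of this class, add 10.7 kcal/mol to its electronic barrier and expect to be within 1.5 kcal/mol, as for at least four in five counted steps. Tried on this step: 6.3 kcal/mol and 10.7 kcal/mol add up to 17.0 kcal/mol; the calculation gives 18.2 kcal/mol: 1.2 kcal/mol off, inside the margin.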